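`O=[N+]([O-])c1cccc([C:2]#[CH:3])c1.C1CO[BH:9]O1`

We have three bonds to write up on this board: C3-B9 has to form, C2-H9 has to form, and B9-H9 has to break, as drawn in `O=[N+]([O-])c1cccc([C:2]#[CH:3])c1.C1CO[BH:9]O1>>O=[N+]([O-])c1cccc(/[CH:2]=[CH:3]/[B:9]2OCCO2)c1`. The step drawn here, read from left to right, is a hydroboration of an alkyne by a free monomeric borane, boron and hydrogen adding to one side over four centres.

Let us read the two partners slowly. The alkyne `[CH:3]#[C:2]c1cccc([N+](=O)[O-])c1` is a benzene ring with two substituents, a nitro group and an ethynyl group, standing meta to each other. C2 is the alkyne carbon bonded to the ring. C3 is the terminal alkyne carbon, and it carries a hydrogen of its own on both sides of the arrow. The borane `[BH:9]1OCCO1` is a five-membered ring of one boron, two oxygens and two carbons. Its boron is B9, and the hydrogen on that boron is H9.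

On the right of the arrow stands `O=[N+]([O-])c1cccc(/[CH:2]=[CH:3]/[B:9]2OCCO2)c1`. There B9 is bonded to C3 and the former H9 is bonded to C2. C2 carries no hydrogen on the left of the arrow and one on the right. The five-membered ring around B9 is drawn on both sides.

Now we want numbers along the path, so two conventions go in the corner of the board. The setting, unless another is named: electronic energy, B3LYP-D3(BJ)/def2-SVP, the gas phase, with a barrier measured from the complex of the two partners. Alongside that, by bond order is meant the Wiberg bond order in the IAO basis.

Let us put a finger on C3-B9, C2-H9 and B9-H9 on the climb. Once 25% of the stretch of the path in which the bonds change lies behind, the electronic energy at B3LYP-D3(BJ)/def2-SVP in the gas phase has come to 35.6 kcal/mol above the complex of the two partners; C3-B9 measures 1.97 Å (bond order 0.32), C2-H9 measures 2.01 Å (0.03), B9-H9 measures 1.22 Å (0.84).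

Where does the transition state lie? The transition state comes at 37% of the stretch of the path in which the bonds change.

How high does it stand? The climb comes out as a barrier of 41.1 kcal/mol at B3LYP-D3(BJ)/def2-SVP in the gas phase, in electronic energy, above the complex of the two partners, beside a barrier of 41.1 kcal/mol at ωB97M-V/def2-TZVP//B3LYP-D3(BJ)/def2-SVP in the gas phase, in electronic energy, above the complex of the two partners.

How far have the bond changes come at that saddle point? Judged by how far the bond changes have come at the transition state, 33% on average (under 40% early, over 60% late), the transition state is early; the per cent of the stretch says where it lies on the way, which is another measure.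

Of the two new bonds, C3-B9 and C2-H9, which has come further at the transition state? C3-B9 is further along than C2-H9 at the transition state.

The path has a single stage.

On the far side of the barrier we look again at B9-H9, the bond that has to break, and at C2-H9, a bond that has to form. Once 74% of the stretch of the path in which the bonds change lies behind, the electronic energy at B3LYP-D3(BJ)/def2-SVP in the gas phase has come to 4.4 kcal/mol above the complex of the two partners; C3-B9 measures 1.53 Å (bond order 0.92), C2-H9 measures 1.12 Å (0.82), B9-H9 measures 1.74 Å (0.09).

The point at 74% of that stretch is not the path's end: its energy stands 51.7 kcal/mol above the minimum at the product end of the path. For the step as a whole, the calculation gives a -47.3 kcal/mol reaction energy at B3LYP-D3(BJ)/def2-SVP in the gas phase, in electronic energy, between the minima at the two ends of the path.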